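`COc1ccc([C-:2]([CH:5]=[CH2:7])[N+:1]#[C:4]C)cc1`

Which of the bonds C4-C7, C5-C7, C2-C5, C4-N1 and C2-N1 have to be made or broken in `COc1ccc([C-:2]([CH:5]=[CH2:7])[N+:1]#[C:4]C)cc1>>COc1ccc([C:2]2=[CH:5][CH2:7][C:4](C)=[N:1]2)cc1`? As drawn, from left to right, this step is a 1,5-electrocyclisation of a C-vinyl nitrile ylide.

What does the reactant hold? Its reacting atoms form an open chain of five, C7, C5, C2, N1 and C4, and a para-methoxyphenyl group hangs on C2. C2 carries the formal negative charge and is bonded to that aryl group, to the vinyl group through C5, and to N1. N1 carries the formal positive charge and is triple-bonded to C4. C4 bears a methyl group. C5 bears one hydrogen, and C7, the terminal carbon of the vinyl group, bears two.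

Which bond is new? The two ends of the chain, C7 and C4, become bonded: C4-C7 forms. It is the one new bond of the step, and no bond breaks as drawn.

What becomes of the bonds already there? C5-C7, the double bond of the vinyl group, drops to a single bond. C2-C5 rises to a double bond. C4-N1, triple in the reactant, is a double bond in the product. C2-N1 is drawn as a single bond on both sides of the reaction.

What is the product, then? It is a neutral molecule with a new five-membered ring of C2, C5, C7, C4 and N1. C7 is now a ring methylene, C2 keeps the aryl group, and C4 keeps the methyl group.

Both barriers are electronic energies in the gas phase, counted from the reactant at its lowest located minimum, on geometries from B3LYP-D3(BJ)/def2-SVP. At B3LYP-D3(BJ)/def2-SVP this step's barrier is 11.3 kcal/mol, at B3LYP-D3(BJ)/def2-TZVP 10.6 kcal/mol: a move by -0.7 kcal/mol. Over 66 steps of the class, computed alike, that change has a median of -0.7 kcal/mol; its middle eight tenths run from -1.2 kcal/mol to -0.5 kcal/mol: this step lies inside that span. The barrier at B3LYP-D3(BJ)/def2-SVP with the class's median added came within 0.5 kcal/mol of the barrier at B3LYP-D3(BJ)/def2-TZVP in eight of ten or more of these steps: allow for as much on a next step of the class. For this step too the sum came within the allowance: 10.6 kcal/mol, 0.0 kcal/mol from its barrier at B3LYP-D3(BJ)/def2-TZVP; with nothing added the two barriers lie 0.7 kcal/mol apart; this step is one of the 66 steps counted.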